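`N#C[C:5]1=[CH:9]C[CH:2]=[CH:7]1.FC(F)(F)[CH:8]=[O:3]>>N#C[C:5]1=[CH:7][C@H:2]2C[C@@H:9]1[C@H:8](C(F)(F)F)[O:3]2`

`N#C[C:5]1=[CH:9]C[CH:2]=[CH:7]1.C[CH:8]=[O:3]>>C[C@@H:8]1[C@@H:9]2C[C@@H:2]([CH:7]=[C:5]2C#N)[O:3]1`

One class holds both reactions shown: taken from left to right as drawn, either one is a hetero-Diels-Alder reaction of a diene with a heterodienophile.

The trifluoromethyl member and the methyl member share their first molecule on the left-hand side: a ring of five carbons, with the cyano group on C5, double bonds at C9-C5 and C7-C2, and an unlabelled methylene carbon between C9 and C2. Beside it stands the second molecule, an aldehyde whose carbon C8 has a double bond to O3. The right-hand side of each reaction is one molecule. It has two bonds that the left-hand side has not: C9-C8 and C2-O3. C9-C5 drops to a single bond, C7-C2 drops to a single bond, and C8-O3 drops to a single bond; C5-C7 rises to a double bond. No pair of atoms loses its connection entirely. The new bonds close a six-membered ring of C9, C8, O3, C2, C7 and C5, and the methylene carbon stands as a one-atom bridge between C2 and C9. The one group changed is the group on C8: trifluoromethyl in the trifluoromethyl member, methyl in the methyl member. On each side the group's own carbon is bonded to C8, an atom whose bonds change; O3 and, on the right-hand side, C9 are the neighbours of C8.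

The four numbers rest on the structures optimised at B3LYP-D3(BJ)/def2-SVP, on which the harmonic frequencies are computed at the same level; only the kind of energy changes; level and medium stay B3LYP-D3(BJ)/def2-SVP and the gas phase; reaction energies are ranked with their signs, the more negative being the lower, and not ranked at 1.0 kcal/mol or less apart; either member's reaction energy is a difference between the separate, relaxed molecules of the two sides: right-hand side less left-hand side; the conditions behind a free energy are an ideal gas at 1 atm for each molecule, and 298.15 K; both reactions join two molecules into one; the entropy lost with the free motion of two molecules enters only the free energy, with a plus sign.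

The reaction energies in electronic energy are -18.6 kcal/mol (the trifluoromethyl member) and -9.4 kcal/mol (the methyl member): the trifluoromethyl member is lower in reaction energy by 9.2 kcal/mol.

In free energy the trifluoromethyl member shows a reaction energy of 0.8 kcal/mol, the methyl member one of 9.8 kcal/mol; the two differ by 9.0 kcal/mol, with the trifluoromethyl member the lower.

On paper, the methyl member's reaction forwards and the trifluoromethyl member's backwards add up to an exchange, whose energy is the methyl member's reaction energy less the trifluoromethyl member's.

The step from electronic energy to free energy changes the reaction energy of the trifluoromethyl member by +19.4 kcal/mol and that of the methyl member by +19.2 kcal/mol; the difference between the two changes by 0.2 kcal/mol, from +9.2 kcal/mol to +9.0 kcal/mol.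

For this class the count runs over 479 pairs, which draw on 470 reactions: a reaction energy shifts by 18.9 kcal/mol in the median, a difference by 0.3 kcal/mol (sizes only); eight in ten differences change by 0.7 kcal/mol at most; for the 337 pairs that can be ranked in electronic energy, the ranking in free energy is the same in 317, reversed in none and too close to call in 20; that count includes this pair.

If the pair is a new one of this class, carry the difference in electronic energy over unchanged; eight times out of ten the difference in free energy lies within 0.7 kcal/mol of that; the lower member stays the lower in 317 of 337 pairs that can be ranked; one reaction energy alone shifts by 18.9 kcal/mol in the median, at least double the 0.3 kcal/mol of a difference; the accuracy of the harmonic treatment is not what these counts test.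

In this pair the difference changes by 0.2 kcal/mol, within the rule's 0.7 kcal/mol; and the trifluoromethyl member keeps the lower reaction energy from electronic energy to free energy.

How often such an estimate holds was counted on some computed cases of the class; for further cases it may hold less often.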